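What has to be known before anything else is the drawing itself: `C[c:11]1[n:1][n:5][cH:3][n:9][n:7]1.[CH2:6]=[CH2:8]>>C[C@@:11]12[N:1]=[N:5][C@@H:3]([N:9]=[N:7]1)[CH2:8][CH2:6]2`. The forecaster reasoned that the six-membered ring with its four nitrogen atoms would act as an electron-poor diene and the alkene as its dienophile.

As drawn, from left to right, this step is a Diels-Alder reaction of an azine with an alkene. Partner A is `C[c:11]1[n:1][n:5][cH:3][n:9][n:7]1`, which bears N1, C3, N5, N7, N9 and C11, and partner B is `[CH2:6]=[CH2:8]`, which bears C6 and C8.

What can be read off the drawing with no calculation at all? C11 carries the methyl group and C3 carries a hydrogen. C11 is bonded to N1 and N7 in the ring, and C3 to N5 and N9. Two bonds form, C11-C6 and C3-C8, and C6 and C8 end up as a two-carbon bridge between the ring carbons. In the product, N1-N5 and N7-N9 are drawn as double bonds, and C6-C8 has dropped from a double to a single bond.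

How high should the barrier be? The forecaster reasoned that the electron deficiency of the ring would make donation from the filled orbital of the alkene into the empty orbital of the ring the controlling interaction. It judged that the alkene would bring no activating group to this. It thought that the methyl group on C11 would slightly raise the empty orbital of the ring and with it the barrier.

How long should the two forming bonds be at the transition state? The forecaster argued that the methyl group would push electron density onto C11 and leave it the less electrophilic ring carbon. It reasoned that C3 would be the more electrophilic carbon with only a hydrogen on it. It expected C11-C6 to be the longer of the two and C3-C8 the shorter. And where on the path should the transition state sit? The forecaster pictured both bonds as partly formed and the ring as still largely planar, and it concluded that the transition state would be central.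

Now to the calculation. Is there an intermediate to reckon with on the way? The path runs in one stage.

How high is the climb, then? Barriers are counted from the complex of the two partners; unless something else is named they are given in free energy (low modes after Grimme, 1 atm), in the gas phase, at ωB97M-V/def2-TZVP//B3LYP-D3(BJ)/def2-SVP. A first figure from the calculation is a barrier of 8.6 kcal/mol in electronic energy above the separated molecules at B3LYP-D3(BJ)/def2-SVP in the gas phase. The decisive number is a barrier of 20.1 kcal/mol in free energy (low modes after Grimme, 1 atm) above the complex of the two partners at ωB97M-V/def2-TZVP//B3LYP-D3(BJ)/def2-SVP in the gas phase. The blind forecast of 23.0 kcal/mol for the barrier in free energy (low modes after Grimme, 1 atm) above the complex of the two partners at ωB97M-V/def2-TZVP//B3LYP-D3(BJ)/def2-SVP in the gas phase lies 2.9 kcal/mol over the calculated value.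

What lies at the other end of the path? The calculation closes it with a reaction energy in free energy (low modes after Grimme, 1 atm) between the minima at the two ends of the path at ωB97M-V/def2-TZVP//B3LYP-D3(BJ)/def2-SVP in the gas phase that comes to -16.7 kcal/mol.

Which distances define the saddle point? The optimised structure has a C11-C6 distance of 2.17 Å at the transition state. The forecast of 2.32 Å for C11-C6 is 0.15 Å longer than the calculated value and counts as a hit. Its partner bond comes out with a C3-C8 distance of 2.13 Å. The forecast of 2.20 Å for C3-C8 is 0.07 Å longer than the calculated value and counts as a hit. For comparison, the two bonds finish with a C11-C6 distance of 1.56 Å at the product end of the path and a C3-C8 distance of 1.55 Å.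

What does reaching that geometry cost each partner? The electronic distortion energy of partner A at B3LYP-D3(BJ)/def2-SVP in the gas phase, 18.7 kcal/mol, is larger than that of partner B, 6.7 kcal/mol. Against that stands an electronic interaction energy of -16.9 kcal/mol between the two distorted partners at the transition state at B3LYP-D3(BJ)/def2-SVP in the gas phase.

Which pair of frontier orbitals lies closer in energy? The gap from the HOMO of partner A to the LUMO of partner B at B3LYP-D3(BJ)/def2-SVP, 6.7 eV, is larger than the gap from the HOMO of partner B to the LUMO of partner A at B3LYP-D3(BJ)/def2-SVP, 4.5 eV.

Does charge move between the partners? The charges are IAO charges and the bond orders are of Wiberg's kind, in the IAO basis, at B3LYP-D3(BJ)/def2-SVP. Partner B has given up 0.11 e of charge at the transition state, and partner A has taken up 0.11 e of charge at the transition state.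

How far have the new bonds come at the saddle point? The calculation has a C11-C6 bond order of 0.35 at the transition state and a C3-C8 bond order of 0.37. The bonds already present show a C6-C8 bond order of 1.55, an N7-N9 bond order of 1.60 and a C11-N7 bond order of 1.22. The pair of forming bonds has a synchronicity of 0.97 at the transition state. The two forming bonds have made 37% of their change in bond order on average at the transition state. The blind forecast that the transition state would be central does not hold: the transition state is early.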